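I start with what is drawn. The common partner is `Clc1ccc([C:8]#[N+:5][S-:9])cc1`. Its chain runs from S9 through N5 to C8, and C8 carries the chlorophenyl ring. The other partner is an alkene, and I have two of them: `NC(=O)[CH:1]=[CH2:4]` and `CS[CH:1]=[CH2:4]`. Both share the same two alkene carbons, C1 and C4. C4 is a bare methylene end. C1 carries the group. That group is the one change: carbamoyl in one member, methylthio in the other. Now the bonds. C8-C4 forms. S9-C1 forms. Two bonds form. The drawn product, `NC(=O)[C@@H]1CC(c2ccc(Cl)cc2)=NS1`, has a five-membered ring. The varied group sits directly on an atom of a forming bond.

What would that change do? The forecaster pictured the common partner as an electron-rich dipole. It reasoned that the carbamoyl group would narrow the frontier gap with that dipole. The forecaster thought that the methylthio group would be a donor facing a donor, and it argued that this mismatch should carry a penalty. The forecaster expected the carbamoyl member to have the lower barrier, and it guessed the size of the gap as well.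

Unless something else is named, an energy here is an electronic energy at ωB97M-V/def2-TZVP on geometries from B3LYP-D3(BJ)/def2-SVP in the gas phase, and a barrier is counted from the separated molecules. On the order of the two barriers, the blind forecast that the carbamoyl member would have the lower barrier holds: the barrier in electronic energy above the separated molecules at ωB97M-V/def2-TZVP//B3LYP-D3(BJ)/def2-SVP in the gas phase for the carbamoyl member, 5.7 kcal/mol, is lower than that for the methylthio member, 7.2 kcal/mol. The blind forecast of 2.5 kcal/mol for the gap by which the carbamoyl member would lie below the other, both barriers taken in electronic energy above the separated molecules at ωB97M-V/def2-TZVP//B3LYP-D3(BJ)/def2-SVP in the gas phase, came out 1.0 kcal/mol too large, which counts as a hit. In the calculation, the barrier in electronic energy above the separated molecules at ωB97M-V/def2-TZVP//B3LYP-D3(BJ)/def2-SVP in the gas phase of the carbamoyl member lies 1.5 kcal/mol below that of the methylthio member.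

I move to the two transition states. The bond orders are of Wiberg's kind, in the IAO basis and the charges are IAO charges, at B3LYP-D3(BJ)/def2-SVP. I take the bond at the varied carbon. That is S9-C1. In the optimised structures, S9-C1 at the transition state of the carbamoyl member, 2.82 Å, is shorter than that bond at the transition state of the methylthio member, 2.99 Å. Then C8-C4, the bond at the bare methylene end, and C8 itself. The two members are about the same in the C8-C4 distance and the charge on C8, all at the transition state. Where do the two saddle points stand on the path? The transition state is early in both members.

Now the charges, atom by atom. At the sulfur end, the charge on S9 at the transition state of the methylthio member, -0.03 e, is more negative than that at the transition state of the carbamoyl member, 0.04 e. Across the alkene carbons, the charge on C1 at the transition state of the carbamoyl member, -0.19 e, is more positive than that at the transition state of the methylthio member, -0.23 e, and the charge on C4 at the transition state of the carbamoyl member, -0.28 e, is more positive than that at the transition state of the methylthio member, -0.33 e.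

A second pair of barriers is left to read. The calculation has it that the barrier in electronic energy above the separated molecules at B3LYP-D3(BJ)/def2-SVP in the gas phase for the methylthio member, 1.3 kcal/mol, and that for the carbamoyl member, 1.1 kcal/mol, are about the same. I turn to the end of the step, where the reaction energy in electronic energy between the separate, relaxed molecules of the two sides at ωB97M-V/def2-TZVP//B3LYP-D3(BJ)/def2-SVP in the gas phase for the methylthio member, -54.1 kcal/mol, and that for the carbamoyl member, -54.1 kcal/mol, are about the same.

And which bond length at the transition state goes along with the barrier here?

In this pair the lower barrier in electronic energy above the separated molecules at ωB97M-V/def2-TZVP//B3LYP-D3(BJ)/def2-SVP in the gas phase goes with the shorter S9-C1 distance at the transition state.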